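`O=[C:7]=[CH:6]Cl.N#Cc1cccc([CH:9]=[O:4])c1>>N#Cc1cccc([C@@H:9]2[C@@H:6](Cl)[C:7](=O)[O:4]2)c1`

`O=[C:7]=[CH:6]F.N#Cc1cccc([CH:9]=[O:4])c1>>N#Cc1cccc([C@@H:9]2[C@@H:6](F)[C:7](=O)[O:4]2)c1`

Read from left to right, both reactions drawn here are of one class: each is a [2+2] cycloaddition of a ketene with a carbonyl compound to a beta-lactone.

One atom separates the two drawings: the chloro member carries chlorine on C6 of the ketene, and the fluoro member carries fluorine on that very carbon. Everything else on the page is shared. In each ketene, C6 also bears one hydrogen and is double-bonded to C7, and C7 is double-bonded to its own oxygen. The partner in both members is an aromatic aldehyde: a benzene ring carrying the aldehyde carbon C9, double-bonded to O4, with a cyano group meta to it on the ring.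

Both members make the same two new bonds, C6-C9 and C7-O4. C6-C7 drops to a single bond, and C9-O4 drops to a single bond as well; neither link is cut. The halogen sits directly on a reacting atom. That atom is C6, one end of the new C6-C9 bond. Each product is a beta-lactone, a four-membered ring of C6, C7, O4 and C9. C7 keeps its carbonyl oxygen outside the ring, C6 holds the halogen, and C9 holds the cyanophenyl ring.

The barriers are given in electronic energy, all of them at B3LYP-D3(BJ)/def2-SVP; which barrier is the lower is said only for gaps over 1.0 kcal/mol; for either member a barrier is the height above the separated molecules; the energies in both media rest on the geometries optimised in the gas phase.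

The barriers in the gas phase are 10.4 kcal/mol for the chloro member and 6.3 kcal/mol for the fluoro member, a gap of 4.1 kcal/mol with the fluoro member as the lower.

In a conductor-like polarizable continuum model of toluene the barrier is 9.4 kcal/mol for the chloro member and 5.8 kcal/mol for the fluoro member; the gap is 3.6 kcal/mol, and the lower barrier is the fluoro member's.

Going from the gas phase to the conductor-like model of toluene, the barrier of the chloro member moves by -1.0 kcal/mol, that of the fluoro member by -0.5 kcal/mol; with its sign, as the fluoro member's barrier less the chloro member's, the gap reads -4.1 kcal/mol and then -3.6 kcal/mol: a move of 0.5 kcal/mol.

Across 458 counted pairs of 356 reactions in this class, 0.5 kcal/mol is the median size of a barrier's move and 0.3 kcal/mol that of a gap's; eight of ten gaps move by 0.7 kcal/mol or less; the order that is called in the gas phase, in 335 pairs, stands in the conductor-like model of toluene in 318, is turned round in none and is too close to call in 17; this pair is among those counted.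

As for a further pair of this class, the estimate of the gap in the conductor-like model of toluene is the gap in the gas phase, to within 0.7 kcal/mol in eight cases of ten; a barrier by itself moves by 0.5 kcal/mol in the median, more than a gap (0.3 kcal/mol) but less than twice as far; none of these numbers says how accurate the continuum model is.

With 0.5 kcal/mol, the move of this pair's gap lies within the allowance of 0.7 kcal/mol; the fluoro member has the lower barrier in the gas phase and in the conductor-like model of toluene alike: the order holds.

How often such an estimate holds was counted on some computed cases of the class; for further cases it may hold less often.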